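Let us start at the board with what the forecaster could see: two structures, the bonds that change, the level, the medium and the questions asked. It could see no number of the calculation, so every energy and every length at the transition state lay out of its sight. We can read the same drawing.

The step drawn here, read from left to right, is a [2+2] cycloaddition of two ketenes to a 4-alkylidene beta-lactone (the diketene type).

Partner A is `CC(C)(C)[CH:2]=[C:9]=O`, which bears C2 and C9, and partner B is `[O:6]=[C:3]=CBr`, which bears C3 and O6.

On the drawing, C2 carries the tert-butyl group, and C3 is joined to the carbon that bears the bromine. C2-C3 forms and C9-O6 forms, so a four-membered ring of C2, C9, O6 and C3 closes. C2-C9 drops to a single bond, and C3-O6 drops to a single bond.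

The forecaster reasoned that C2 should attack C3 and that O6 would then swing in onto C9. It argued that the tert-butyl group should make C2 a better nucleophile and that the bromine should make C3 a better electrophile. That pairing should ease the climb, while the tert-butyl group at a carbon turning tetrahedral should partly offset the gain. It guessed a single figure for the barrier above the complex of the two partners. The forecaster expected C2-C3 to be the more developed bond at the transition state. It expected C9-O6 to stay long because the oxygen would close only after charge had built up. The forecaster concluded that the transition state should be early, with one bond partly made and the other hardly begun.

Now we turn to the calculation, and first to the price of reaching the transition state. Barriers are counted from the complex of the two partners; unless something else is named they are given in electronic energy, in the gas phase, at ωB97M-V/def2-TZVP//B3LYP-D3(BJ)/def2-SVP. Each partner has to change its shape on the way up, so we write both distortion costs on the board. The electronic distortion energy of partner A at B3LYP-D3(BJ)/def2-SVP in the gas phase, 12.2 kcal/mol, is smaller than that of partner B, 25.9 kcal/mol. Beside those two entries the calculation has an electronic interaction energy of -25.7 kcal/mol between the two distorted partners at the transition state at B3LYP-D3(BJ)/def2-SVP in the gas phase. The 12.2 kcal/mol of electronic energy to distort partner A, the 25.9 kcal/mol of electronic energy to distort partner B and the electronic interaction energy of -25.7 kcal/mol between them add up to the barrier of 12.4 kcal/mol in electronic energy above the separated molecules at B3LYP-D3(BJ)/def2-SVP in the gas phase. Now we move to the starting point and the method that we want for the main figure. The height comes out as a 17.2 kcal/mol barrier in electronic energy above the complex of the two partners at ωB97M-V/def2-TZVP//B3LYP-D3(BJ)/def2-SVP in the gas phase. The blind forecast of 23.0 kcal/mol for the barrier in electronic energy above the complex of the two partners at ωB97M-V/def2-TZVP//B3LYP-D3(BJ)/def2-SVP in the gas phase came out 5.8 kcal/mol too high.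

The step as a whole carries a reaction energy in electronic energy between the minima at the two ends of the path at ωB97M-V/def2-TZVP//B3LYP-D3(BJ)/def2-SVP in the gas phase that comes to -32.1 kcal/mol. Let us go back to the top of the climb and look at the structure there. The optimised transition state carries a single imaginary frequency of 276i cm-1.

We take the carbon-carbon contact next, and the structure has a C2-C3 distance of 1.74 Å at the transition state. The forecast of 2.05 Å for C2-C3 came out 0.31 Å too long. On the oxygen side we read a C9-O6 distance of 2.43 Å. The forecast of 2.55 Å for C9-O6 came out 0.12 Å too long, which counts as a hit. For comparison, we write down a C2-C3 distance of 1.52 Å at the product end of the path and a C9-O6 distance of 1.40 Å.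

Distances are one thing, and the electrons are another. By bond order is meant the Wiberg bond order in the IAO basis, by charge the IAO charge, at B3LYP-D3(BJ)/def2-SVP. We begin with the orbitals of the separate molecules. The gap from the HOMO of partner B to the LUMO of partner A at B3LYP-D3(BJ)/def2-SVP, 5.6 eV, is larger than the gap from the HOMO of partner A to the LUMO of partner B at B3LYP-D3(BJ)/def2-SVP, 3.9 eV. Then we ask what has moved between the molecules by the top of the climb: partner A has given up 0.49 e of charge at the transition state, and partner B has taken up 0.49 e of charge at the transition state. Bond by bond, the new contacts show C2-C3 with a bond order of 0.63 at the transition state and C9-O6 with a bond order of 0.12. The other two bonds on the board show C2-C9 with a bond order of 1.24 and C3-O6 with a bond order of 1.52. Measured against the whole change, C2-C3 stands at 64% of its change in bond order, and C9-O6 stands at 12% of its change in bond order. On average the two forming bonds stand at 38% of their change in bond order. The blind forecast that the transition state would be early holds: this is an early transition state.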